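The forecaster could see the drawn structures, the list of bonds that change, and the boat shape of the ring at the transition state. It could see no energy, no distance and no bond order. The starting material is `FC(F)(F)O/[CH:6]=[CH:4]/[CH2:1][O:7][CH:5]=[CH2:2]`, and the product is `FC(F)(F)O[C@H:6]([CH2:2][CH:5]=[O:7])[CH:4]=[CH2:1]`. Read off the drawing, a vinyl group and an allyl group hang on the same oxygen, O7, and the trifluoromethoxy group sits on C6. C2-C6 forms. O7-C1 breaks. The reacting atoms make a ring of six.

The forecaster reasoned that a boat pays for eclipsing along the two changing bonds, so that its barrier should lie above that of a chair. It thought that the trifluoromethoxy group would leave C6 poorer in electrons, which should count against a terminus that has to take up the new bond from C2. The forecaster argued that the trifluoromethyl group would tie up the lone pairs of its oxygen, so that the help of a plain alkoxy group should be missing. For the geometry, the forecaster pictured a carbon-oxygen bond stretched to about the middle of its range while the carbon-carbon contact would still be long. It reasoned that the eclipsed frame of a boat would keep the termini apart, so that the new bond should be somewhat long. The forecaster judged that breaking and making would both be about midway, and it expected a central transition state.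

Now to the optimised saddle point, which has a single imaginary frequency of 437i cm-1. The new carbon-carbon contact comes out as a C2-C6 distance of 2.38 Å at the transition state, against a C2-C6 distance of 1.54 Å at the product end of the path. The blind forecast of 2.25 Å for C2-C6 at the transition state is 0.13 Å shorter than the calculated value and counts as a hit. On the other side of the ring the structure shows an O7-C1 distance of 2.00 Å, starting from an O7-C1 distance of 1.42 Å at the reactant end of the path. For this bond, the blind forecast of 1.90 Å for O7-C1 at the transition state is 0.10 Å shorter than the calculated value and counts as a hit.

How far have the two bonds come? A word on the bookkeeping: the charges are IAO charges and the bond orders are of Wiberg's kind, in the IAO basis, at B3LYP-D3(BJ)/def2-SVP. The saddle point carries a bond order of 0.30 for C2-C6 at the transition state and a bond order of 0.36 for O7-C1. In terms of progress, C2-C6 has made 31% of its change in bond order, while O7-C1 has made 61% of its change in bond order. Breaking is thus further ahead of making than the forecaster guessed when it put both about midway. In the calculation, on average the two forming and breaking bonds stand at 46% of their change in bond order. On the position of the saddle point, the blind forecast that the transition state would be central holds: the saddle point is central.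

That leaves the height of the climb. For the energies, barriers are counted from the reactant at its lowest located minimum; unless something else is named they are given in electronic energy, in the gas phase, at ωB97M-V/def2-TZVP//B3LYP-D3(BJ)/def2-SVP. The transition state computed for this step is a boat; the chair lies lower in energy. The product side is reached with a reaction energy of -18.2 kcal/mol in electronic energy between the separate, relaxed molecules of the two sides at ωB97M-V/def2-TZVP//B3LYP-D3(BJ)/def2-SVP in the gas phase. A continuum changes the picture as follows: going from the gas phase to the SMD (solvation model based on density) continuum model of acetonitrile at B3LYP-D3(BJ)/def2-SVP, in electronic energy, lowers the barrier, counted from the reactant at its lowest located minimum, by 1.9 kcal/mol. The geometry's own method returns a 31.6 kcal/mol barrier in electronic energy above the reactant at its lowest located minimum at B3LYP-D3(BJ)/def2-SVP in the gas phase. The reference method finds a 37.7 kcal/mol barrier in electronic energy above the reactant at its lowest located minimum at ωB97M-V/def2-TZVP//B3LYP-D3(BJ)/def2-SVP in the gas phase. The blind forecast of 33.0 kcal/mol for the barrier in electronic energy above the reactant at its lowest located minimum at ωB97M-V/def2-TZVP//B3LYP-D3(BJ)/def2-SVP in the gas phase lies 4.7 kcal/mol under the calculated value.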